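`C[C@:5]1(c2ccncc2)[CH2:3][O:6][C:2]1=O>>C[C:5](c1ccncc1)=[C:2]=O.[CH2:3]=[O:6]`

`C[C@@:5]1(CC#N)[CH2:3][O:6][C:2]1=O>>C[C:5](CC#N)=[C:2]=O.[CH2:3]=[O:6]`

The two reactions shown share their class: either one, taken from left to right as drawn, is a [2+2] cycloreversion of a beta-lactone to a ketene and a carbonyl compound.

In both the 4-pyridyl member and the cyanomethyl member, the same four atoms carry the change: C5, C3, O6 and C2 make up the four-membered ring of the beta-lactone, the one molecule on the left-hand side, with C2 as its carbonyl carbon. The right-hand side of each reaction holds two molecules: a ketene containing C5 and C2, and formaldehyde containing C3 and O6. The ring is gone there, and C5-C3 and O6-C2 are the two bonds that break. C5-C2 rises to a double bond, and C3-O6 rises to a double bond as well.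

The one group that differs stands on C5. In the 4-pyridyl member it is a pyridine ring, joined to C5 through the ring carbon opposite the nitrogen. In the cyanomethyl member it is a methylene carbon bearing a cyano group. On the left-hand side, this group sits on a ring carbon bonded to C3 and C2. On the right-hand side, it sits on the ketene carbon C5, now double-bonded to C2. On each side, then, it stands directly on an atom whose bonds change.

Structures are not part of the comparison: reactants and products are the gas-phase ones in both media; lower means more negative or less positive, and a lower member is named only where the two differ by more than 1.0 kcal/mol; right-hand side less left-hand side, taken between the separate, relaxed molecules of the two sides: that is either member's reaction energy; the reaction energies compared are electronic ones, from the single level B3LYP-D3(BJ)/def2-SVP.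

The 4-pyridyl member has a reaction energy of 33.9 kcal/mol in the gas phase, the cyanomethyl member one of 39.4 kcal/mol; the two differ by 5.5 kcal/mol, with the 4-pyridyl member the lower.

Taken in a conductor-like polarizable continuum model of toluene, the reaction energy is 33.9 kcal/mol in the 4-pyridyl member's case and 39.7 kcal/mol in the cyanomethyl member's: a difference of 5.8 kcal/mol, and the 4-pyridyl member lies lower.

On paper, the cyanomethyl member's reaction forwards and the 4-pyridyl member's backwards add up to an exchange, whose energy is the cyanomethyl member's reaction energy less the 4-pyridyl member's.

The 4-pyridyl member's reaction energy shifts by 0.0 kcal/mol between the gas phase and the conductor-like model of toluene; the cyanomethyl member's shifts by +0.3 kcal/mol; the difference between the two changes by 0.3 kcal/mol, from +5.5 kcal/mol to +5.8 kcal/mol.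

For 170 counted pairs from 138 reactions of the class, this change of medium shifts a reaction energy by 0.2 kcal/mol and the difference within a pair by 0.2 kcal/mol, median sizes; in eight pairs out of ten the difference changes by at most 0.5 kcal/mol; of 136 pairs with a lower member in the gas phase, that member is still the lower in the conductor-like model of toluene in 135, the other one in none, and the call is too close in 1; this pair was itself counted for the class.

For one more pair from the class, the difference in the conductor-like model of toluene can be put equal to the one in the gas phase, a rule that is off by 0.5 kcal/mol or less eight times out of ten; the ranking is kept in 135 of 136 ranked pairs; single reaction energies are shifted no more than differences in this class: 0.2 kcal/mol against 0.2 kcal/mol in the median; the counts compare one setting with the other and give no verdict on the continuum model.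

This pair's own difference changes by 0.3 kcal/mol between the two settings, within the rule's 0.5 kcal/mol; the ranking is the same both times: the 4-pyridyl member lies lower in the gas phase and in the conductor-like model of toluene.

How often such an estimate holds was counted on some computed cases of the class; for further cases it may hold less often.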